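`CC(C)/[CH:4]=[S+:3]/[O-:5].CO/[CH:2]=[CH:8]/C`

The question: what does exchanging the methoxy group on C2 for a trifluoromethoxy group do to the step `CC(C)/[CH:4]=[S+:3]/[O-:5].CO/[CH:2]=[CH:8]/C>>CO[C@H:2]1[C@H:4](C(C)C)[S:3][O:5][C@@H:8]1C`, in which a ring closes?

Two bonds have to be made, C4-C2 and O5-C8. C4-S3 drops to a single bond, and C2-C8 drops to a single bond. The new ring holds five atoms: C2, C4, S3, O5 and C8. The partner `CC(C)/C=[S+]/[O-]` is the same in both reactions, and the alkene changes from `C/[CH:8]=[CH:2]/OC` to `C/[CH:8]=[CH:2]/OC(F)(F)F`. The methyl group on C8 stays as it is. The varied group stands on C2 through its oxygen atom, and C2 is an atom that gains a bond. The exchange itself puts three fluorine atoms in place of the three hydrogen atoms on the outer carbon of that group, beyond the oxygen.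

What happens to the barrier? Does the group at C2 touch the bond forming at that carbon, the bond forming at the other alkene carbon, or both? How evenly do the two new bonds form, and where does the step end?

For the energies that answer these questions, unless the sentence names something else, read every energy as electronic energy at ωB97M-V/def2-TZVP on geometries from B3LYP-D3(BJ)/def2-SVP in the gas phase and every barrier as measured from the separated molecules. Going from the methoxy member to the trifluoromethoxy member lowers the barrier in electronic energy above the separated molecules at ωB97M-V/def2-TZVP//B3LYP-D3(BJ)/def2-SVP in the gas phase by 2.6 kcal/mol, from 22.2 kcal/mol to 19.6 kcal/mol.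

Now the transition states. Each member has an endo transition state, with the reacting atoms in a ring of five atoms. Endo and exo go by the alkene's methyl group here, and not by its ether group. The bond to look at next is C4-C2, formed at the carbon that carries the varied group. At the saddle point, C4-C2 at the transition state of the methoxy member, 2.13 Å, is shorter than that bond at the transition state of the trifluoromethoxy member, 2.19 Å. The remaining new bond, O5-C8, forms at the carbon that carries the methyl group. The optimised structure of the methoxy member has 2.13 Å for C4-C2 and 2.22 Å for O5-C8 at the transition state of the methoxy member. The trifluoromethoxy member shows 2.19 Å for C4-C2 and 2.19 Å for O5-C8 at the transition state of the trifluoromethoxy member.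

How far have the bonds come, and how evenly? Bond orders are Wiberg bond orders in the IAO basis, at B3LYP-D3(BJ)/def2-SVP. The two members are about the same in the O5-C8 distance, the mean share of their change in bond order that the two forming bonds have made and the synchronicity, all at the transition state. On the position along the path, the transition state is early in both members.

The step ends in the rings `CO[C@@H]1[C@@H](C)OS[C@H]1C(C)C` and `CC(C)[C@@H]1SO[C@H](C)[C@H]1OC(F)(F)F`. For these two products, the reaction energy in electronic energy between the separate, relaxed molecules of the two sides at ωB97M-V/def2-TZVP//B3LYP-D3(BJ)/def2-SVP in the gas phase for the methoxy member, -35.4 kcal/mol, is higher than that for the trifluoromethoxy member, -39.1 kcal/mol.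

Beside the first pair of barriers stands a second pair: the barrier in electronic energy above the separated molecules at B3LYP-D3(BJ)/def2-SVP in the gas phase for the methoxy member, 10.4 kcal/mol, is higher than that for the trifluoromethoxy member, 8.3 kcal/mol.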